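I look at the drawing the forecaster saw: `[cH:1]1[cH:10][n:3][n:7][cH:2][n:8]1.COB(OC)/[CH:9]=[CH:4]/C>>COB(OC)[C@@H:9]1[C@H:2]2[N:7]=[N:3][C@H:10]([CH:1]=[N:8]2)[C@H:4]1C`. The forecaster thought the six-membered ring with its three nitrogens would act as an electron-poor diene and that the alkene bearing boron would be the two-atom partner.

As drawn, from left to right, this step is a Diels-Alder reaction of an azine with an alkene. Partner A is `[cH:1]1[cH:10][n:3][n:7][cH:2][n:8]1`, which bears C1, C2, N3, N7, N8 and C10, and partner B is `C/[CH:4]=[CH:9]/B(OC)OC`, which bears C4 and C9.

I read the labels now. In partner A, the ring runs C1, C10, N3, N7, C2, N8 and back to C1. C2 sits between N7 and N8. C10 has N3 on one side and C1 on the other. In partner B, C9 bears the boron with its two methoxy groups, and C4 bears the methyl group. Two bonds must form: C10-C4 and C2-C9. C4-C9 drops to a single bond. The product draws N3-N7 and C1-N8 as double bonds.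

What would the two new bonds look like at the saddle point? The forecaster mistook C2, with two nitrogens beside it, for the ring's most electrophilic carbon, which in this triazine is C1. It reasoned that C10 would be less activated, with only one. The forecaster judged C9 to be the more accessible end of the alkene. It thought the methyl group on C4 would add hindrance at that end. The forecaster expected C2-C9 to be the short forming bond and C10-C4 to stay longer.

How high would the climb be? The forecaster reasoned that the ring would have to be disrupted. It thought the alkene would be only mildly activated by its methyl and boron groups. It argued that uniting two molecules would add an entropic cost.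

And where on the path would the saddle point lie? The forecaster judged that bond formation would be partial there and the ring only partly deformed. It concluded that the transition state should be central.

Now I open the calculation. It locates a saddle point with a single imaginary frequency of 454i cm-1. The path has a single stage.

I go bond by bond. The optimised structure has C10-C4 at 2.10 Å at the transition state. The forecast of 2.45 Å for C10-C4 was 0.35 Å too long. On the other side of the ring I find C2-C9 at 2.14 Å. The forecast of 2.15 Å for C2-C9 was 0.01 Å too long, which counts as a hit. I put the two side by side: C2-C9 at the transition state, 2.14 Å, is longer than C10-C4, 2.10 Å. For scale, I set beside these C10-C4 at 1.57 Å at the product end of the path and C2-C9 at 1.57 Å.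

Lengths are done. I move to how far each bond has come. Charges are IAO charges and bond orders are Wiberg bond orders in the IAO basis, at B3LYP-D3(BJ)/def2-SVP. The two new bonds show a C10-C4 bond order of 0.43 at the transition state and a C2-C9 bond order of 0.40. Inside the ring I read an N3-N7 bond order of 1.65 and a C1-N8 bond order of 1.63. The old alkene bond stands at a C4-C9 bond order of 1.39. The two forming bonds have made 45% of their change in bond order on average. In the motion across the saddle point, of the stretching of the two forming bonds in the imaginary mode, C10-C4 makes up 55%. On the position of the saddle point, the blind forecast that the transition state would be central holds: the saddle point is central.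

Energy comes next. Energies are given in free energy (low modes after Grimme, 1 atm) at ωB97X-D/def2-TZVP//B3LYP-D3(BJ)/def2-SVP in the gas phase, unless something else is named, and a barrier is counted from the separated molecules. What does it cost to bend each partner into this geometry? The electronic distortion energy of partner B at B3LYP-D3(BJ)/def2-SVP in the gas phase, 12.8 kcal/mol, is smaller than that of partner A, 26.0 kcal/mol. Against that cost stands an electronic interaction energy of -25.4 kcal/mol between the two distorted partners at the transition state at B3LYP-D3(BJ)/def2-SVP in the gas phase.

Now the frontier orbitals. The gap from the HOMO of partner B to the LUMO of partner A at B3LYP-D3(BJ)/def2-SVP, 4.6 eV, is smaller than the gap from the HOMO of partner A to the LUMO of partner B at B3LYP-D3(BJ)/def2-SVP, 6.2 eV. I check the charge between the partners. Partner A has taken up 0.11 e of charge at the transition state.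

I note the balance of the whole step: a reaction energy in free energy (low modes after Grimme, 1 atm) between the separate, relaxed molecules of the two sides at ωB97X-D/def2-TZVP//B3LYP-D3(BJ)/def2-SVP in the gas phase that comes to 5.0 kcal/mol.

One question remains, the height of the saddle point. On the geometries optimised at B3LYP-D3(BJ)/def2-SVP, the saddle point's and those of the minima on both sides, the barrier in free energy (low modes after Grimme, 1 atm) above the separated molecules in the gas phase comes to 29.5 kcal/mol at B3LYP-D3(BJ)/def2-SVP, 30.9 kcal/mol at M06-2X/6-311+G(d,p), 25.8 kcal/mol at PBE0-D3(BJ)/def2-SVP, 33.5 kcal/mol at ωB97M-V/def2-TZVP and 36.3 kcal/mol at ωB97X-D/def2-TZVP. The blind forecast of 27.0 kcal/mol for the barrier in free energy (low modes after Grimme, 1 atm) above the separated molecules at ωB97X-D/def2-TZVP//B3LYP-D3(BJ)/def2-SVP in the gas phase was 9.3 kcal/mol too low.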